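What has to happen to the bonds in `CC(=O)c1ccc([C:2]2=[CH:8][CH2:3][CH2:4]2)cc1>>CC(=O)c1ccc([C:2]([CH:8]=[CH2:3])=[CH2:4])cc1`, and how high is the barrier?

Let us take it slowly and begin with the bonds. C3-C4 breaks, and it is the one bond that is lost outright. C3-C8 rises to a double bond. C2-C4 rises to a double bond as well. C8-C2 drops to a single bond. Notice that no pair of atoms is newly joined here: C3 and C8 are neighbours on the left of the arrow, and so are C2 and C4.

Now read the left-hand structure atom by atom. The reactant carries a four-membered ring made only of carbon atoms. Walking round it, C2 is double-bonded to C8, C8 is singly bonded to C3, C3 to C4, and C4 back to C2. C3 and C4 are methylene groups, C8 carries one hydrogen, and C2 carries the benzene ring, with an acetyl group at the position across that ring.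

Take a pencil and cut C3-C4. The small ring is gone, and what remains is an open chain running C4, C2, C8, C3. C3 is left with its bond to C8, and C4 with its bond to C2. On the right of the arrow, C3 has a double bond to C8 and C4 has a double bond to C2, while a single bond links C8 and C2. The product is a diene, with a double bond at each end of the chain. Every carbon keeps the hydrogens it had. The benzene ring stays on C2, and the acetyl group is untouched as drawn. What this ring opening costs is a question for the calculation.

Energies are electronic, at B3LYP-D3(BJ)/def2-SVP; the barrier is counted from the minimum at the reactant end of the path; each number in a solvent rests on single points at the gas-phase geometries and is set against the gas phase; 0.5 kcal/mol or less counts as about the same. The calculation gives the ring opening a barrier of 35.5 kcal/mol in the gas phase. Acetonitrile lowers the barrier by 0.2 kcal/mol in the conductor-like model and raises it by 0.8 kcal/mol in SMD: the first counts as about the same as in the gas phase. Toluene lowers the barrier by 0.1 kcal/mol in the conductor-like model and raises it by 1.0 kcal/mol in SMD: the first counts as about the same as in the gas phase. In the conductor-like model the barrier comes out about the same in acetonitrile and in toluene: 0.1 kcal/mol apart. By charge is meant the IAO charge. The labelled atoms as drawn are C2, C8, C3 and C4, the carbons of the small ring in the reactant and of the diene chain in the product, and at them C3-C4 breaks, C3-C8 and C2-C4 rise to double bonds, and C8-C2 drops to a single bond. The labelled atoms bear about as much charge, whatever its sign, at the transition state as at the reactant end of the path. In every 100 steps computed alike whose labelled atoms bear about as much charge, signs aside, at the transition state, acetonitrile in the conductor-like model lowers the barrier in 51, raises it in 16 and leaves it about the same in 33: this step belongs to the 33 with about the same barrier; in SMD acetonitrile raises this step's barrier.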